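Which groups sit at the reacting atoms? In the diazo compound `CC[C:7](=[N+:6]=[N-:8])C(=O)OC`, C7 bears an ethyl group and a methyl ester group, and the diazo unit runs from C7 through N6 to N8, with a formal positive charge on N6 and a formal negative charge on N8. In the alkyne `[CH:5]#[C:1]OC`, C1 bears a methoxy group, and C5, the other carbon of the triple bond, bears a hydrogen.

How is the step drawn? The labelled reaction is `CC[C:7](C(=O)OC)=[N+:6]=[N-:8].CO[C:1]#[CH:5]>>CC[C@:7]1(C(=O)OC)[N:6]=[N:8][CH:5]=[C:1]1OC`.

The step drawn here, read from left to right, is a 1,3-dipolar cycloaddition of a diazo compound to an alkyne.

What stands on the product side? The product `CC[C@]1(C(=O)OC)N=NC=C1OC` is one molecule with a five-membered ring.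

Which bonds are new? Two bonds form. C7-C1 joins the carbon of the diazo compound to the alkyne carbon with the methoxy group, and N8-C5 joins the terminal nitrogen to the alkyne carbon with the hydrogen.

What is gone? As drawn, no bond breaks. C1-C5 drops from a triple to a double bond, C7-N6 drops to a single bond, and the formal charges on N6 and N8 are gone.

What does the drawing show at the new bonds? C7 is a stereocentre on the product side, and it stands next to C1, the ring carbon with the methoxy group.

The level is B3LYP-D3(BJ)/def2-SVP in the gas phase, for geometries and harmonic frequencies too; the class is one in which two molecules become one; for both reaction energies the reactant side's energy is taken off the product side's: a difference between the separate, relaxed molecules of the two sides; free energies are for ideal gases at 298.15 K, each species at 1 atm.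

For this step the calculation gives a reaction energy of -56.1 kcal/mol in electronic energy and of -37.8 kcal/mol in free energy: its correction is +18.3 kcal/mol.

The entropy term alone comes to +15.1 kcal/mol: the product is one molecule where two moved and turned freely, and that motion is now vibration; the rest of the correction, +3.2 kcal/mol, is zero-point energy and thermal enthalpy.

Whatever the class, over 22,021 computed steps in which two molecules become one, the largest with 28 non-hydrogen atoms, the correction has a median of +18.1 kcal/mol, and four in five lie between +16.1 kcal/mol and +19.7 kcal/mol; where no class is known, add 18.1 kcal/mol to the electronic reaction energy and keep a margin of 2.0 kcal/mol. That count is mostly of cycloadditions, though, and a whole class of any kind can lie outside its margin, often at about 15 kcal/mol.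

For the 479 steps counted in this class alone the correction has a median of +17.6 kcal/mol and spans +15.8 kcal/mol to +19.3 kcal/mol in four cases of five; this step lies inside that range.

The reaction energy in free energy of a further step of this class is estimated by its electronic reaction energy plus 17.6 kcal/mol, the margin being 1.8 kcal/mol, as far as that range reaches from the median; it is the correction's spread that the margin measures: how accurate the reaction energy is at this level is another matter.

Worked on this step, the rule by the count of molecules gives -38.0 kcal/mol; computed: -37.8 kcal/mol; 0.2 kcal/mol apart, inside the count's margin of 2.0 kcal/mol.

The class's rule on this step: -56.1 kcal/mol plus 17.6 kcal/mol gives -38.5 kcal/mol, 0.7 kcal/mol from the computed -37.8 kcal/mol, inside the class's margin of 1.8 kcal/mol; on this step the rule by the count of molecules is the closer of the two.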